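What has to happen to the bonds in `O=C[C:2]#[N+:6][S-:4].CC(C)C(=O)[CH:9]=[CH2:7]>>CC(C)C(=O)[C@@H:9]1[S:4][N:6]=[C:2](C=O)[CH2:7]1`, and how high is the barrier to it?

Start with the bonds. C2-C7 and S4-C9 are the two that must form, and neither exists in the starting molecules. C2-N6 drops from the triple bond as drawn to a double bond. C7-C9 drops to a single bond. No bond breaks outright, so the two molecules add to each other and every atom of both stays in the product.

Now look at each molecule as drawn. In the first, a chain of three atoms takes part: C2, N6 and S4 in a row. N6 carries a formal positive charge, S4 carries a formal negative one, and C2 holds a formyl group. Both formal charges are gone in the product, where N6 and S4 are drawn neutral.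

In the second molecule, the two alkene carbons are the reacting pair. C7 is the terminal methylene end, and C9 is the carbon that bears the ketone carbonyl, whose other side holds an isopropyl group.

Next, look at the ends. The two ends of the chain, C2 and S4, take up the two ends of the alkene: C2 meets C7, and S4 meets C9. That pairing places the formyl group and the ketone group on different ring atoms, with C7 between C2 and C9.

The product as drawn holds a five-membered ring. Going round it, S4 is bonded to N6, N6 to C2, C2 to C7, C7 to C9, and C9 back to S4. The one ring double bond is C2-N6, with the formyl group on C2. C7 is now a ring methylene, and C9, bearing a hydrogen, the ketone group and S4, is a stereocentre.

The structures say which bonds change. How high the barrier stands is a question for the calculation.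

Each number in a solvent rests on single points at the gas-phase geometries, in electronic energy at B3LYP-D3(BJ)/def2-SVP, and is set against the gas phase; the barrier is counted from the complex of the two partners; up to 0.5 kcal/mol counts as about the same. In the calculation, the step has a barrier of 6.2 kcal/mol in the gas phase. With the conductor-like model, acetonitrile lowers the barrier by 1.7 kcal/mol; toluene lowers it by 0.9 kcal/mol. With SMD, acetonitrile lowers the barrier by 1.3 kcal/mol; toluene lowers it by 0.3 kcal/mol: the second counts as about the same as in the gas phase. Between the conductor-like model and SMD the barrier differs most for toluene: by 0.6 kcal/mol, SMD's being the higher. The charges are IAO charges. The labelled atoms are C2, N6 and S4 of the first molecule and C7 and C9 of the alkene, and at them C2-C7 and S4-C9 form, C2-N6 drops to a double bond and C7-C9 drops to a single bond. At the transition state the labelled atoms bear 0.14 e more charge, signs aside, than at the reactant end of the path. In every 100 steps computed alike whose labelled atoms bear over 0.10 e more charge, signs aside, at the transition state, acetonitrile in the conductor-like model lowers the barrier in 62, raises it in 17 and leaves it about the same in 21: this step belongs to the 62 with the lower barrier; in SMD acetonitrile lowers this step's barrier.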